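One group separates the two structures. The hydrogen member starts from `C[N:3]([SiH3:4])[CH:9]=[O:8]`, where C9 carries a hydrogen atom; the 4-acetylphenyl member starts from `CC(=O)c1ccc([C:9](=[O:8])[N:3](C)[SiH3:4])cc1`, where the same atom carries a benzene ring with an acetyl group at the para position. Everything else is shared: a methyl group and a silyl group on N3, and O8 double-bonded to C9.

What happens to these molecules is drawn in `CC(=O)c1ccc([C:9](=[O:8])[N:3](C)[SiH3:4])cc1>>CC(=O)c1ccc(/[C:9]([O:8][SiH3:4])=[N:3]\C)cc1`, and the hydrogen member does the same in `C[N:3]([SiH3:4])[CH:9]=[O:8]>>C/[N:3]=[CH:9]/[O:8][SiH3:4]`. Si4 moves from nitrogen to oxygen: Si4-O8 forms and Si4-N3 breaks. In the drawing, N3-C9 rises to a double bond and C9-O8 drops to a single bond. The varied group stands on C9, an atom directly bonded to N3 and to O8, and so next to both atoms that trade Si4. Its acetyl carbonyl stays out of every bond change as drawn.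

Two questions are open. How high is the barrier of this shift in each member? And what, if anything, differs at the transition state?

The height comes first. Energies are given in electronic energy at ωB97M-V/def2-TZVP//B3LYP-D3(BJ)/def2-SVP in the gas phase, unless something else is named, and a barrier is counted from the reactant at its lowest located minimum. In the calculation, from the hydrogen member to the 4-acetylphenyl member the barrier in electronic energy above the reactant at its lowest located minimum at ωB97M-V/def2-TZVP//B3LYP-D3(BJ)/def2-SVP in the gas phase goes down by 3.6 kcal/mol, from 13.9 kcal/mol to 10.3 kcal/mol.

With the barriers in hand, the transition states come next. Charges are IAO charges and bond orders are Wiberg bond orders in the IAO basis, at B3LYP-D3(BJ)/def2-SVP. Si4-O8 is the bond to ask about, as the new bond, then Si4-N3, as the old one. How far has each come in the two members, and does the charge on Si4 or on N3 differ? The two members are about the same in the share of its change in bond order that Si4-O8 has made, the share of its change in bond order that Si4-N3 has made, the charge on Si4 and the charge on N3, all at the transition state. As for the position along the path, the transition state is central in both members.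

One reacting atom remains: O8, the atom that receives Si4 and is bonded to C9. What charge does it carry in each member? The charge on O8 at the transition state of the 4-acetylphenyl member, -0.54 e, is more negative than that at the transition state of the hydrogen member, -0.51 e.

Where does the step end, once Si4 sits on O8 and N3 is doubly bonded to C9? The reaction energy in electronic energy between the separate, relaxed molecules of the two sides at ωB97M-V/def2-TZVP//B3LYP-D3(BJ)/def2-SVP in the gas phase for the hydrogen member, 2.6 kcal/mol, and that for the 4-acetylphenyl member, 3.1 kcal/mol, are about the same.

The calculation that produced the geometries has its own pair of barriers: the barrier in electronic energy above the reactant at its lowest located minimum at B3LYP-D3(BJ)/def2-SVP in the gas phase for the hydrogen member, 16.5 kcal/mol, is higher than that for the 4-acetylphenyl member, 12.0 kcal/mol.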